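`[F:8][C:5][F:4].CC(C)(c1cccc(F)c1)[C:2]#[CH:3]`

Two fluorines, F8 and F4, sit on C5, and that carbon carries nothing else. In the other molecule a triple bond joins C2 and C3. C3 stands at the end of the chain and bears one hydrogen. C2 bears no hydrogen and is joined to a carbon that has no hydrogen either: that neighbour carries two methyl groups and a benzene ring. The ring has one fluorine of its own, meta to the point of attachment. The reaction as drawn is `[F:8][C:5][F:4].CC(C)(c1cccc(F)c1)[C:2]#[CH:3]>>CC(C)(c1cccc(F)c1)[C:2]1=[CH:3][C@@:5]1([F:8])[F:4]`. As drawn, from left to right, this step is an addition of a singlet carbene to an alkyne (a cyclopropene forms).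

Two new bonds have to be drawn, C5-C3 and C5-C2, and C5 stands in each of them. C3-C2 drops from a triple to a double bond. As drawn, no bond breaks and no atom leaves: every atom of the two starting molecules is found in the one product. F8 and F4 are still attached to C5 on the product side. None of the bonds in the methyl groups or in the benzene ring changes, and the ring fluorine stays where it was.

What is new in the product, `CC(C)([C:2]1=[CH:3][C:5]1([F:8])[F:4])c1cccc(F)c1`, is a three-membered ring made of C2, C3 and C5, with the double bond between C2 and C3 inside that ring. C5 now bears two fluorines and two ring bonds, C3 still has its hydrogen, and C2 still has the carbon with the methyl groups and the benzene ring.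

Barriers from the separated molecules, in electronic energy, in the gas phase, on geometries optimised at B3LYP-D3(BJ)/def2-SVP. This step's barrier is 5.7 kcal/mol at B3LYP-D3(BJ)/def2-SVP and 8.6 kcal/mol at B3LYP-D3(BJ)/def2-TZVP: it moves by +2.9 kcal/mol. Of its class 35 steps are computed alike: for them that move has a median of +2.9 kcal/mol, and eight of ten lie between +2.4 kcal/mol and +3.5 kcal/mol: this step lies inside that span. Add the class's median to a barrier at B3LYP-D3(BJ)/def2-SVP: in eight of ten or more of these steps the sum lay within 0.6 kcal/mol of the barrier at B3LYP-D3(BJ)/def2-TZVP; on a next step of the class allow for as much. For this step the sum is 8.6 kcal/mol and the barrier at B3LYP-D3(BJ)/def2-TZVP 8.6 kcal/mol: 0.0 kcal/mol apart, within the allowance; taken as it is, the barrier at B3LYP-D3(BJ)/def2-SVP misses that at B3LYP-D3(BJ)/def2-TZVP by 2.9 kcal/mol; this step is one of the 35 steps counted.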